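`C[C:6](=[O:7])[C@@H:2](c1ccncc1)[SiH:4](C)C>>C/[C:6]([O:7][SiH:4](C)C)=[CH:2]/c1ccncc1`

`COC(OC)[C@@H:2]([C:6](C)=[O:7])[SiH:4](C)C>>COC(OC)/[CH:2]=[C:6](/C)[O:7][SiH:4](C)C`

The two reactions drawn here belong to one class: read from left to right, each is a 1,3-shift of a silyl group from carbon to oxygen.

What stays the same in the 4-pyridyl member and the dimethoxymethyl member is the reacting core. Each reactant is a methyl ketone: the carbonyl carbon C6 carries a methyl group, is double-bonded to O7 and is joined by a single bond to C2. C2 bears one hydrogen and a dimethylsilyl group, whose silicon, Si4, holds one hydrogen and two methyl groups. In both reactions the Si4-O7 bond forms and the Si4-C2 bond breaks. C2-C6 rises to a double bond, and C6-O7 drops to a single bond. The one group that differs is the remaining substituent on C2. In the 4-pyridyl member it is a pyridine ring of six atoms, joined to C2 through the ring carbon opposite the ring nitrogen. In the dimethoxymethyl member it is a single carbon bearing one hydrogen and two methoxy groups. In each case the group stands directly on C2, an atom that gives up its bond to silicon. The products are silyl enol ethers: O7 carries the dimethylsilyl group and is bonded to C6, which keeps its methyl group, while C2 keeps its hydrogen and the varied group.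

A gap is called only where it is larger than 1.0 kcal/mol; a barrier means, for both members, the height above the reactant at its lowest located minimum; all barriers here are electronic energies in the gas phase; no structure is optimised anew for either level: the geometries are those of B3LYP-D3(BJ)/def2-SVP.

At B3LYP/def2-SVP the calculation gives 33.5 kcal/mol for the 4-pyridyl member and 35.7 kcal/mol for the dimethoxymethyl member; the gap is 2.2 kcal/mol, and the lower barrier is the 4-pyridyl member's.

At B3LYP-D3(BJ)/def2-SVP, the 4-pyridyl member has a barrier of 33.8 kcal/mol and the dimethoxymethyl member one of 34.7 kcal/mol, a gap of 0.9 kcal/mol: too close to call.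

The change from B3LYP/def2-SVP to B3LYP-D3(BJ)/def2-SVP moves the 4-pyridyl member's barrier by +0.3 kcal/mol and the dimethoxymethyl member's by -1.0 kcal/mol; taken as the dimethoxymethyl member's barrier less the 4-pyridyl member's, the gap is +2.2 kcal/mol at B3LYP/def2-SVP and +0.9 kcal/mol at B3LYP-D3(BJ)/def2-SVP, a move of 1.3 kcal/mol.

Among 196 counted pairs that 185 reactions of the class form, the same change of level moves a barrier by 0.7 kcal/mol in the median and a pair's gap by 0.5 kcal/mol, sizes without sign; eight of ten gaps move by 1.2 kcal/mol or less; where the gap is called at B3LYP/def2-SVP, in 139 pairs, the order holds at B3LYP-D3(BJ)/def2-SVP in 109, turns in 2 and is too close to call in 28; this pair is among those counted.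

Should a further pair of this class come up, the gap at B3LYP/def2-SVP carries over to B3LYP-D3(BJ)/def2-SVP as it is, within 1.2 kcal/mol in eight cases of ten; a barrier by itself moves by 0.7 kcal/mol in the median, more than a gap (0.5 kcal/mol) but less than twice as far; the 1.2 kcal/mol comes from the spread of the gaps' moves and says nothing of the error of either level.

Worked on this pair: a move of 1.3 kcal/mol, beyond the allowance of 1.2 kcal/mol; the 4-pyridyl member has the lower barrier at B3LYP/def2-SVP; at B3LYP-D3(BJ)/def2-SVP the two are too close to call.

How often such an estimate holds was counted on some computed cases of the class; for further cases it may hold less often.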